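The bonds to make and the bonds to break are what you look for in this reaction: `COC(OC)[C:4](=[C:6]=[O:1])[C:2](C)=[O:10].CO[C:8]#[CH:7]>>COC(OC)[c:4]1[c:6](=[O:1])[cH:7][c:8](OC)[o:10][c:2]1C`. The step drawn here, read from left to right, is a [4+2] cycloaddition of an alpha-oxoketene with an alkyne to a 4H-pyran-4-one.

Now the partners. On the left you have `COC(OC)[C:4](=[C:6]=[O:1])[C:2](C)=[O:10]`, the alpha-oxoketene. Its ketene unit runs O1, C6, C4: C6 is double bonded to O1 and to C4. What else does C4 carry? Two groups: a dimethoxymethyl group and an acetyl group, whose carbonyl carbon is C2, with O10 double bonded to it and a methyl group beside it. The other partner is `[CH:7]#[C:8]OC`, the alkyne. Its triple bond is C8-C7; C8 bears a methoxy group and C7 bears a hydrogen.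

Which bonds have to be made? Two: O10-C8 forms, and C6-C7 forms. That joins the acetyl oxygen to the alkyne carbon with the methoxy group, and the central ketene carbon to the alkyne carbon with the hydrogen. And which have to be broken? None: no bond is lost outright. The rest is a change of order. O10-C2 drops to a single bond, C4-C6 drops to a single bond, C2-C4 rises to a double bond, and the triple bond C8-C7 becomes a double bond. What about O1? You see it drawn double bonded to C6 on both sides of the arrow.

What is new in `CO[c:8]1[cH:7][c:6](=[O:1])[c:4](C(OC)OC)[c:2](C)[o:10]1`? A six-membered ring of O10, C2, C4, C6, C7 and C8. C6 is now the ring's carbonyl carbon, C4 keeps the dimethoxymethyl group, C2 keeps its methyl group, C8 keeps its methoxy group and now bears O10, and C7 keeps its hydrogen.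

On geometries from B3LYP-D3(BJ)/def2-SVP throughout: electronic energies in the gas phase, with barriers from the separated molecules. This step's barrier is 6.3 kcal/mol at B3LYP-D3(BJ)/def2-SVP and 13.2 kcal/mol at ωB97M-V/def2-TZVP: it moves by +6.9 kcal/mol. That move has a median of +7.3 kcal/mol in its class (47 steps computed alike) and runs from +6.1 kcal/mol to +8.3 kcal/mol in eight of ten: this step lies inside that span. What to allow for on a next step of this class computed alike: 1.2 kcal/mol around the barrier at B3LYP-D3(BJ)/def2-SVP with the class's median added, as in eight of ten or more of these steps. For this step too the sum came within the allowance: 13.6 kcal/mol, 0.4 kcal/mol from its barrier at ωB97M-V/def2-TZVP.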